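Look at which groups sit on and next to the reacting atoms in `Clc1ccc(-c2cccc[c:1]2[N+:8]#[C-:2])cc1>>Clc1ccc(-c2cccc[c:1]2[C:2]#[N:8])cc1`. As drawn, from left to right, this step is a rearrangement of an isocyanide to a nitrile.

What do you find at C1? It is a carbon of a six-membered benzene ring, and it bears the isocyano group through N8. What stands beside C1 in that ring? On one side you have a ring carbon with a hydrogen on it, and on the other the ring carbon that carries a second benzene ring. That second ring has a chlorine atom at the position opposite the link between the two rings.

Now look at the isocyano group itself. N8 is the inner atom, with a formal plus charge, and a triple bond joins it to C2, the terminal atom, with a formal minus charge. C2 has no other partner in the reactant.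

Which bonds change? Count them and you get two: C1-N8 breaks and C1-C2 forms. Does anything enter or leave? Compare the two sides of the arrow and you see the same set of atoms, with the triple bond between N8 and C2 drawn on both. The chlorine atom and the second ring are also drawn alike on both sides.

What is new in the product, `[N:8]#[C:2][c:1]1ccccc1-c1ccc(Cl)cc1`? C1 now bears the cyano group through C2, N8 is the terminal atom, and the formal charges are gone.

Both barriers are electronic energies in the gas phase, counted from the reactant at its lowest located minimum, on geometries from B3LYP-D3(BJ)/def2-SVP. -5.0 kcal/mol: by so much this step's barrier moves from B3LYP-D3(BJ)/def2-SVP, 42.1 kcal/mol, to ωB97M-V/def2-TZVP, 37.1 kcal/mol. In its class, 192 steps computed alike, the same change comes to -5.0 kcal/mol in the median and to between -5.7 kcal/mol and -4.8 kcal/mol in eight of ten: this step lies inside that span. A next step of this class computed alike: its barrier at B3LYP-D3(BJ)/def2-SVP plus the class's median, give or take 0.7 kcal/mol, is what to expect at ωB97M-V/def2-TZVP: it held in eight of ten or more of these steps. For this step too the sum came within the allowance: 37.1 kcal/mol, 0.0 kcal/mol from its barrier at ωB97M-V/def2-TZVP.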